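`C=CC[N+:6](=[CH2:2])[O-:7].FC(F)(F)C(F)(F)[CH:1]=[CH2:3]`

Two new bonds, C2-C1 and O7-C3, have to form in the reaction as drawn, `C=CC[N+:6](=[CH2:2])[O-:7].FC(F)(F)C(F)(F)[CH:1]=[CH2:3]>>C=CC[N:6]1[CH2:2][C@H:1](C(F)(F)C(F)(F)F)[CH2:3][O:7]1`. As drawn, from left to right, this step is a 1,3-dipolar cycloaddition of a nitrone to an alkene. Two separate molecules stand on the left. The first is the nitrone `C=CC[N+:6](=[CH2:2])[O-:7]`: N6 carries a positive formal charge, a double bond to the methylene carbon C2, an allyl group and a single bond to O7, which carries a negative formal charge. The second is the alkene `[CH2:3]=[CH:1]C(F)(F)C(F)(F)F`, whose double bond joins C1 to the terminal methylene carbon C3; C1 also holds one hydrogen and a pentafluoroethyl group. No connection between atoms is lost on the way to the right-hand side, but C2-N6 drops to a single bond and C1-C3 drops to a single bond. The right-hand side is one neutral molecule, `C=CC[N:6]1[CH2:2][C@H:1](C(F)(F)C(F)(F)F)[CH2:3][O:7]1`. Its five-membered ring holds N6, C2, C1, C3 and O7: the methylene carbon C2 stands between N6 and C1, the methylene carbon C3 stands between C1 and O7, and N6 is bonded directly to O7. In this ring, N6 and O7 carry no formal charge, and N6 bears the allyl group. C1 is now bonded to three carbons and one hydrogen, and it is drawn with one defined configuration. The comparison is of electronic energies in the gas phase; by reaction energy is meant the difference between the separate, relaxed molecules of the two sides; both levels are run on one set of geometries, from B3LYP-D3(BJ)/def2-SVP. The reaction energy of this step is -34.3 kcal/mol at B3LYP-D3(BJ)/def2-SVP, -36.6 kcal/mol at ωB97M-V/def2-TZVP; the shift is -2.3 kcal/mol. Among the 482 steps counted for this class, the shift has a median of -3.8 kcal/mol, eight of ten from -6.0 kcal/mol to -2.4 kcal/mol; this step is among those counted and lies over that span. Given a further step of the class, the estimate of the reaction energy at ωB97M-V/def2-TZVP is the value at B3LYP-D3(BJ)/def2-SVP less 3.8 kcal/mol; 2.2 kcal/mol is the margin, as far as that span reaches from the median; it is the shift's spread that the margin measures: how near either level comes to the true value is another matter. Worked on this step, -34.3 kcal/mol less 3.8 kcal/mol makes -38.1 kcal/mol; at ωB97M-V/def2-TZVP the calculation gives -36.6 kcal/mol, a gap of 1.5 kcal/mol, inside the margin; since the margin is the span's longer side, a step beyond the end nearer the median can still lie inside it.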